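A methyl group, a hydrogen and a para-methylphenyl ring sit on the reacting benzylic carbon, and its fourth neighbour is a ring carbon of the heterocycle, in the reaction as drawn: `Cc1ccc([C@H:5](C)[c:2]2[n:8][o:6][c:3](=O)[o:7]2)cc1>>Cc1ccc([C@H:5](C)[N:8]=[C:2]=[O:7])cc1.O=[C:3]=[O:6]`. As drawn, from left to right, this step is a loss of carbon dioxide from a dioxazolone to an isocyanate (the Lossen type).

The left side is one molecule, `Cc1ccc([C@H:5](C)[c:2]2[n:8][o:6][c:3](=O)[o:7]2)cc1`. Its heterocycle has five ring atoms: two carbons, two oxygens and one nitrogen. In the labels, the benzylic carbon is C5, a stereocentre, and the ring carbon bonded to it is C2. From C2 the ring runs through N8, O6, C3 and O7 back to C2, and C3 also bears a carbonyl oxygen outside the ring. N8 bears no substituent in the reactant. The right side holds two molecules. One of them, `Cc1ccc([C@H:5](C)[N:8]=[C:2]=[O:7])cc1`, is the isocyanate, with the chain C5, N8, C2, O7. The other, `O=[C:3]=[O:6]`, is carbon dioxide, made up of C3, O6 and the carbonyl oxygen of the reactant. One new bond stands on the product side: C5-N8 forms. Three bonds of the reactant are gone: C5-C2 breaks, N8-O6 breaks and C3-O7 breaks. In the drawn products C2-O7 rises to a double bond, and O6-C3 rises to a double bond.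

Geometries, harmonic frequencies and energies are all computed at B3LYP-D3(BJ)/def2-SVP in the gas phase; the class is one in which one molecule becomes two; both reaction energies are taken between the separate, relaxed molecules of the two sides, the reactant side's energy being taken off the product side's. This step's reaction energy is -39.6 kcal/mol in electronic energy and -42.3 kcal/mol with zero-point energy: a correction of -2.7 kcal/mol. Every vibration keeps some energy even at absolute zero, its zero-point energy; two molecules made from one have fewer vibrations together than the one had. Taking every class together, over 8,144 computed steps in which one molecule becomes two, none larger than 24 non-hydrogen atoms, the correction has a median of -3.8 kcal/mol, and four in five lie between -5.0 kcal/mol and -2.4 kcal/mol; for any such step of a class not counted here: take 3.8 kcal/mol off its electronic reaction energy; margin 1.4 kcal/mol. For the 256 steps counted in this class alone the correction has a median of -2.6 kcal/mol and spans -2.8 kcal/mol to -2.5 kcal/mol in four cases of five; this step lies inside that range. The class's rule gives a further step's reaction energy with zero-point energy as its electronic reaction energy less 2.6 kcal/mol, give or take 0.2 kcal/mol, as far as that range reaches from the median; both margins are on the correction between the two kinds of energy, neither on the level's own error. Worked on this step, the rule by the count of molecules gives -43.4 kcal/mol; computed: -42.3 kcal/mol; 1.1 kcal/mol apart, inside the count's margin of 1.4 kcal/mol. By the class's rule the estimate is -39.6 kcal/mol less 2.6 kcal/mol, or -42.2 kcal/mol: a gap of 0.1 kcal/mol to the computed -42.3 kcal/mol, inside that rule's margin of 0.2 kcal/mol; on this step the class's rule is the closer of the two.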